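`C[C:3]#[CH:6].COC(=O)C[S:8][OH:2]>>COC(=O)C[S@:8](/[CH:6]=[CH:3]/C)=[O:2]`

`C[C:3]#[CH:6].C1CC1[S:8][OH:2]>>C/[CH:3]=[CH:6]/[S@:8](C1CC1)=[O:2]`

The two reactions shown share their class: either one, taken from left to right as drawn, is a syn addition of a sulfenic acid to an alkyne over five centres, giving the vinyl sulfoxide.

Both reactions start from the same alkyne, with the triple bond between C3 and C6, a methyl group on C3 and an end hydrogen on C6. In both, the partner on the left-hand side is a sulfenic acid, with H2 on O2 and O2 on S8. The right-hand side of each reaction is one molecule, a vinyl sulfoxide. Its new bonds are C3-H2 and C6-S8, and O2-H2 is gone. C3-C6 is drawn triple on the left and double on the right, and the sulfur-oxygen bond is drawn single on the left and double on the right.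

The one group that changes is the group on S8. In the (methoxycarbonyl)methyl member, a methylene carbon sits directly on S8 on both sides, and the ester carbon is one bond beyond that methylene. In the cyclopropyl member, a ring carbon sits directly on S8 on both sides, and the other two ring carbons are one bond beyond it. The cyclopropyl group is a three-membered carbon ring.

The structures of reactants and products were optimised once, at B3LYP-D3(BJ)/def2-SVP, and both levels use them; the reaction energies compared are electronic ones, for the gas phase; lower means more negative or less positive, and a lower member is named only where the two differ by more than 1.0 kcal/mol; for both members the reaction energy is taken between the separate, relaxed molecules of the two sides, right-hand side less left-hand side.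

For the reaction energy at B3LYP-D3(BJ)/def2-SVP the calculation returns -22.7 kcal/mol for the (methoxycarbonyl)methyl member and -26.3 kcal/mol for the cyclopropyl member; the difference comes to 3.6 kcal/mol, and the lower value belongs to the cyclopropyl member.

The (methoxycarbonyl)methyl member's reaction energy at ωB97M-V/def2-TZVP amounts to -26.4 kcal/mol, the cyclopropyl member's to -29.3 kcal/mol; the cyclopropyl member's reaction energy is the lower of the two, by 2.9 kcal/mol.

Run the cyclopropyl member's reaction forwards and the (methoxycarbonyl)methyl member's backwards, on paper: the energy of that exchange is the cyclopropyl member's reaction energy less the (methoxycarbonyl)methyl member's.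

The step from B3LYP-D3(BJ)/def2-SVP to ωB97M-V/def2-TZVP changes the reaction energy of the (methoxycarbonyl)methyl member by -3.7 kcal/mol and that of the cyclopropyl member by -3.0 kcal/mol; that takes the difference from -3.6 kcal/mol to -2.9 kcal/mol: a change of 0.7 kcal/mol.

The count for this class covers 279 pairs built from 200 reactions: a reaction energy shifts by 4.4 kcal/mol in the median, a difference by 0.6 kcal/mol (sizes only); eight in ten differences change by 1.4 kcal/mol at most; a lower member is named at B3LYP-D3(BJ)/def2-SVP in 191 pairs; at ωB97M-V/def2-TZVP that member stays lower in 159, gives way in none, and the call is too close in 32; this pair was itself counted for the class.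

In the case of one more pair from this class, take the difference as it stands at B3LYP-D3(BJ)/def2-SVP and use that value at ωB97M-V/def2-TZVP: eight pairs out of ten stay within 1.4 kcal/mol; in 159 of the 191 ranked pairs the lower member stays the same; single reaction energies are shifted at least twice as much, 4.4 kcal/mol against 0.6 kcal/mol in the median; the accuracy of either level is not what these counts test.

The rule, applied to this pair, misses by 0.7 kcal/mol, within the 1.4 kcal/mol allowed; and the cyclopropyl member keeps the lower reaction energy from B3LYP-D3(BJ)/def2-SVP to ωB97M-V/def2-TZVP.

How often such an estimate holds was counted on some computed cases of the class; for further cases it may hold less often.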